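`c1ccc([C:7]#[N+:4][CH2-:8])cc1.NC(=O)[CH:1]=[CH2:6]`

Start with the drawing. All four members share one skeleton, a chain running from C7 through N4 to C8, and all four meet the same alkene partner. C8 is a methylene end with a formal negative charge, N4 carries the formal positive charge, and C7 is tied to N4 by a triple bond as drawn. The partner is `[CH2:6]=[CH:1]C(N)=O`: C1 carries the amide group, and C6 is the bare methylene end of the double bond.

For the phenyl member the whole step reads `c1ccc([C:7]#[N+:4][CH2-:8])cc1.NC(=O)[CH:1]=[CH2:6]>>NC(=O)[C@@H:1]1[CH2:8][N:4]=[C:7](c2ccccc2)[CH2:6]1`. In every member two bonds form, C7-C6 and C8-C1, and C6-C1 drops to a single bond. The drawn product is a five-membered ring holding one nitrogen and one carbon-nitrogen double bond. In that ring C7 and C1 are linked through C6, and C1 keeps the amide group.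

What varies sits directly on a reacting atom. C7 is one end of the new bond C7-C6, and C8 stands two bonds away from it through N4. The phenyl member, `[CH2-:8][N+:4]#[C:7]c1ccccc1`, has a ring carbon on C7. The ethyl member, `[CH2-:8][N+:4]#[C:7]CC`, and the methyl member, `[CH2-:8][N+:4]#[C:7]C`, have a saturated carbon there, and the ethyl group extends that carbon by one methyl unit. The hydrogen member, `[CH:7]#[N+:4][CH2-:8]`, carries hydrogen on C7. That makes three groups as drawn: ring carbon, saturated carbon, hydrogen. The rest of the chain and the partner are identical across all four.

From these structures alone one would expect the barrier to depend on two costs. The forecaster reasoned that the dipole must bend out of its linear shape and that it must give up some of its own stabilization. The forecaster thought that the hydrogen member would bend most cheaply because its dipole was the least stabilized and the least encumbered. A methyl group should donate weakly into the dipole and take up a little room next to the forming bond, and that should nudge the barrier upward. The ethyl group was expected to do the same with marginally greater demand, and it should sit just above methyl. The forecaster reasoned that a phenyl group would conjugate with the carbon-nitrogen multiple bond and delocalize the charge over its ring. The forecaster argued that this stabilization would be partly surrendered as C7 bonds to C6. The ring would also have to twist to stay conjugated. The phenyl member should therefore carry the highest barrier of the four. The forecaster expected that the barriers would rise from hydrogen through methyl and ethyl to phenyl.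

Time to bring in energies. Energies are given in electronic energy at ωB97M-V/def2-TZVP//B3LYP-D3(BJ)/def2-SVP in the gas phase, unless something else is named, and a barrier is counted from the separated molecules.

Now the ranking of the four. The blind forecast that the barriers would rise in the order the hydrogen member, the methyl member, the ethyl member and the phenyl member does not hold: in rising order of the barrier in electronic energy above the separated molecules at ωB97M-V/def2-TZVP//B3LYP-D3(BJ)/def2-SVP in the gas phase: the ethyl member, -1.2 kcal/mol, and the methyl member, -0.9 kcal/mol, and the phenyl member, -0.6 kcal/mol, about the same; the hydrogen member, 0.8 kcal/mol.

Across the series the calculation spans a range of 2.0 kcal/mol between the lowest and the highest value of the barrier in electronic energy above the separated molecules at ωB97M-V/def2-TZVP//B3LYP-D3(BJ)/def2-SVP in the gas phase in the series. One further spread goes into these notes: the series also has a range of 2.2 kcal/mol between the lowest and the highest value of the barrier in electronic energy above the separated molecules at B3LYP-D3(BJ)/def2-SVP in the gas phase in the series.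

Which other quantity changes from member to member alongside the barrier? I take them one at a time, beginning with the overall energy change from the two starting molecules to the ring.

In rising order of the reaction energy in electronic energy between the separate, relaxed molecules of the two sides at ωB97M-V/def2-TZVP//B3LYP-D3(BJ)/def2-SVP in the gas phase: the ethyl member, -78.9 kcal/mol, and the methyl member, -78.9 kcal/mol, and the phenyl member, -78.7 kcal/mol, about the same; the hydrogen member, -76.7 kcal/mol.

Next question: how far apart are the reacting carbons at the saddle point? Take the distance across C7-C6, then the distance across C8-C1.

In rising order of the length of C7-C6 at the transition state: the hydrogen member, 2.31 Å; the ethyl member, 2.35 Å, and the methyl member, 2.35 Å, and the phenyl member, 2.36 Å, about the same. In rising order of the length of C8-C1 at the transition state: the hydrogen member, 2.67 Å; the phenyl member, 2.74 Å, and the methyl member, 2.76 Å, and the ethyl member, 2.77 Å, about the same.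

The two distances can also be read against each other inside one member. C8-C1 at the transition state of the hydrogen member, 2.67 Å, is longer than C7-C6, 2.31 Å. C7-C6 at the transition state of the ethyl member, 2.35 Å, is shorter than C8-C1, 2.77 Å.

From distances to bond orders, with one definition to write down: bond orders are Wiberg bond orders in the IAO basis, at B3LYP-D3(BJ)/def2-SVP.

How far have the two new bonds come at the saddle point? The two forming bonds have made 20% of their change in bond order on average at the transition state of the phenyl member, and the two forming bonds have made 17% of their change in bond order on average at the transition state of the ethyl member. The two forming bonds have made 22% of their change in bond order on average at the transition state of the hydrogen member, and the two forming bonds have made 19% of their change in bond order on average at the transition state of the methyl member.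

I also copy the two bonds separately for two members, the hydrogen one and the ethyl one. C7-C6 has covered 27% of the way to its product bond order at the transition state of the hydrogen member, and C8-C1 has covered 17% of the way to its product bond order. C7-C6 has covered 21% of the way to its product bond order at the transition state of the ethyl member, and C8-C1 has covered 13% of the way to its product bond order.

How evenly do the two bonds change? The saddle points carry a synchronicity of 0.75 at the transition state of the phenyl member and a synchronicity of 0.75 at the transition state of the ethyl member. Beside these stand a synchronicity of 0.77 at the transition state of the hydrogen member and a synchronicity of 0.76 at the transition state of the methyl member.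

One closing entry for these notes, on where the saddle point sits along the path: the transition state is early in all four members.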